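`CO[C:1]1=[CH:4][CH:6]=[CH:9]C1.O=C[C:3](Br)=[CH2:7]`

The bonds change within a ring of six reacting atoms at the saddle point: C1, C4, C6 and C9 of the diene `COC1=CC=CC1`, and C3 and C7 of the alkene `C=C(Br)C=O`. With labels the step reads `CO[C:1]1=[CH:4][CH:6]=[CH:9]C1.O=C[C:3](Br)=[CH2:7]>>CO[C@:1]12C[C@H:9]([CH:6]=[CH:4]1)[C@:3](Br)(C=O)[CH2:7]2`.

What do the drawn structures ask for? C1-C7 forms and C9-C3 forms. C1-C4 drops to a single bond, C6-C9 drops to a single bond, and C7-C3 drops to a single bond. C4-C6 rises to a double bond. C1 carries the methoxy group; C3 carries the bromine atom and the aldehyde group. The product is the bicycle `CO[C@@]12C=C[C@@H](C1)[C@](Br)(C=O)C2`, and the transition state is endo, with the alkene partner s-cis.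

Where do the structures come from? The saddle point and the minima on both sides were optimised at B3LYP-D3(BJ)/def2-SVP; each other level is a single point on those geometries.

How is the energy counted? As a convention, what follows is electronic energy at B3LYP-D3(BJ)/def2-SVP in the gas phase wherever nothing else is named, with each barrier counted from the separated molecules.

How far does the number for the barrier depend on the level named beside it? The answer is taken one level at a time, beginning with the other basis sets of the same family of levels.

What does the second small basis set do? In electronic energy in the gas phase, the change from B3LYP-D3(BJ)/def2-SVP to B3LYP-D3(BJ)/6-31G(d)//B3LYP-D3(BJ)/def2-SVP moves the barrier, counted from the separated molecules, by 0.6 kcal/mol, which counts as about the same.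

And the triple-zeta basis set? In electronic energy in the gas phase, the change from B3LYP-D3(BJ)/def2-SVP to B3LYP-D3(BJ)/def2-TZVP//B3LYP-D3(BJ)/def2-SVP raises the barrier, counted from the separated molecules, by 4.3 kcal/mol.

What comes of keeping the basis set of the geometry and exchanging the other part of the level's name? In electronic energy in the gas phase, the change from B3LYP-D3(BJ)/def2-SVP to PBE0-D3(BJ)/def2-SVP//B3LYP-D3(BJ)/def2-SVP lowers the barrier, counted from the separated molecules, by 2.7 kcal/mol.

What of the remaining level, where both parts of the name are new? In electronic energy in the gas phase, the change from B3LYP-D3(BJ)/def2-SVP to ωB97M-V/def2-TZVP//B3LYP-D3(BJ)/def2-SVP raises the barrier, counted from the separated molecules, by 5.9 kcal/mol.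

How high, then, is the barrier at each of these levels? Set out in the same order, on the geometries optimised at B3LYP-D3(BJ)/def2-SVP, the saddle point's and those of the minima on both sides, the barrier in electronic energy above the separated molecules in the gas phase comes to 6.6 kcal/mol at B3LYP-D3(BJ)/def2-SVP, 6.1 kcal/mol at B3LYP-D3(BJ)/6-31G(d), 11.0 kcal/mol at B3LYP-D3(BJ)/def2-TZVP, 3.9 kcal/mol at PBE0-D3(BJ)/def2-SVP and 12.5 kcal/mol at ωB97M-V/def2-TZVP.

What does the step release? The geometry's own level yields a -25.2 kcal/mol reaction energy in electronic energy between the separate, relaxed molecules of the two sides at B3LYP-D3(BJ)/def2-SVP in the gas phase. With the second small basis set comes a -26.3 kcal/mol reaction energy in electronic energy between the separate, relaxed molecules of the two sides at B3LYP-D3(BJ)/6-31G(d)//B3LYP-D3(BJ)/def2-SVP in the gas phase. The triple-zeta single points give a -18.8 kcal/mol reaction energy in electronic energy between the separate, relaxed molecules of the two sides at B3LYP-D3(BJ)/def2-TZVP//B3LYP-D3(BJ)/def2-SVP in the gas phase. Next stands a -34.3 kcal/mol reaction energy in electronic energy between the separate, relaxed molecules of the two sides at PBE0-D3(BJ)/def2-SVP//B3LYP-D3(BJ)/def2-SVP in the gas phase. The remaining level has a -28.7 kcal/mol reaction energy in electronic energy between the separate, relaxed molecules of the two sides at ωB97M-V/def2-TZVP//B3LYP-D3(BJ)/def2-SVP in the gas phase.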